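I start with the drawing: `Cl[C:7]1=[CH:4]C[CH:3]=[CH:2]1.C1COC([CH:8]=[O:5])O1>>Cl[C:7]1=[CH:2][C@@H:3]2C[C@H:4]1[O:5][C@@H:8]2C1OCCO1`. The chlorine sits on C7, and C7 is double-bonded to C4, so one reacting carbon stands right next to the chlorine-bearing carbon. C3 is the other reacting ring carbon. It is double-bonded to C2, C2 is bonded to C7, and one ring methylene links C3 and C4. On the other partner, C8 carries a hydrogen and is double-bonded to O5. C8 is also attached to a five-membered ring that holds two oxygens, and the attachment point lies between those oxygens.

Now the bonds. C3-C8 forms. C4-O5 forms. C8-O5 drops to a single bond. C7-C4 and C3-C2 each drop to a single bond, and C2-C7 rises to a double bond.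

As drawn, from left to right, this step is a hetero-Diels-Alder reaction of a diene with a heterodienophile.

At the saddle point the reacting atoms form a ring of six atoms, and the shape is endo. The saddle point and the minima on both sides were optimised at B3LYP-D3(BJ)/def2-SVP, and every other level is a single point on those geometries. How high is the barrier? What does each other level give for this one saddle point? And what is the reaction energy?

The level is B3LYP-D3(BJ)/def2-SVP in the gas phase, the energies are given in electronic energy and a barrier is counted from the separated molecules, unless something else is named. I begin with the geometry's own number, a 9.1 kcal/mol barrier above the separated molecules, in electronic energy at B3LYP-D3(BJ)/def2-SVP in the gas phase. The first single point carries an 18.3 kcal/mol barrier above the separated molecules, in electronic energy at B3LYP/def2-SVP//B3LYP-D3(BJ)/def2-SVP in the gas phase. I write down a 9.2 kcal/mol barrier above the separated molecules, in electronic energy at B3LYP-D3(BJ)/6-31G(d)//B3LYP-D3(BJ)/def2-SVP in the gas phase next. Then comes an 11.2 kcal/mol barrier above the separated molecules, in electronic energy at M06-2X/6-31G(d)//B3LYP-D3(BJ)/def2-SVP in the gas phase. The following entry is a 15.6 kcal/mol barrier above the separated molecules, in electronic energy at M06-2X/def2-TZVP//B3LYP-D3(BJ)/def2-SVP in the gas phase. I close the barriers with an 11.2 kcal/mol barrier above the separated molecules, in electronic energy at PBE0-D3(BJ)/def2-TZVP//B3LYP-D3(BJ)/def2-SVP in the gas phase.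

Now the reaction energies, in the same sequence. The geometry's own level has a reaction energy that comes to -16.5 kcal/mol between the separate, relaxed molecules of the two sides, in electronic energy at B3LYP-D3(BJ)/def2-SVP in the gas phase. I set down a reaction energy that comes to -7.5 kcal/mol between the separate, relaxed molecules of the two sides, in electronic energy at B3LYP/def2-SVP//B3LYP-D3(BJ)/def2-SVP in the gas phase. Next stands a reaction energy that comes to -16.2 kcal/mol between the separate, relaxed molecules of the two sides, in electronic energy at B3LYP-D3(BJ)/6-31G(d)//B3LYP-D3(BJ)/def2-SVP in the gas phase. Then I have a reaction energy that comes to -22.2 kcal/mol between the separate, relaxed molecules of the two sides, in electronic energy at M06-2X/6-31G(d)//B3LYP-D3(BJ)/def2-SVP in the gas phase. After that comes a reaction energy that comes to -15.7 kcal/mol between the separate, relaxed molecules of the two sides, in electronic energy at M06-2X/def2-TZVP//B3LYP-D3(BJ)/def2-SVP in the gas phase. The last entry is a reaction energy that comes to -18.1 kcal/mol between the separate, relaxed molecules of the two sides, in electronic energy at PBE0-D3(BJ)/def2-TZVP//B3LYP-D3(BJ)/def2-SVP in the gas phase.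

Back to the barrier, and to how far each level stands from the geometry's own. I take the dispersion term first: at B3LYP-D3(BJ)/def2-SVP, in electronic energy, the D3(BJ) dispersion term lowers the barrier, counted from the separated molecules, by 9.2 kcal/mol. What about the next single point? Set against B3LYP-D3(BJ)/def2-SVP, B3LYP-D3(BJ)/6-31G(d)//B3LYP-D3(BJ)/def2-SVP moves the barrier, counted from the separated molecules, by 0.1 kcal/mol: the two values count as about the same; both barriers are in electronic energy in the gas phase. I go on to the one after it. Set against B3LYP-D3(BJ)/def2-SVP, M06-2X/6-31G(d)//B3LYP-D3(BJ)/def2-SVP raises the barrier, counted from the separated molecules, by 2.1 kcal/mol; both barriers are in electronic energy in the gas phase. And the next? Set against B3LYP-D3(BJ)/def2-SVP, M06-2X/def2-TZVP//B3LYP-D3(BJ)/def2-SVP raises the barrier, counted from the separated molecules, by 6.5 kcal/mol; both barriers are in electronic energy in the gas phase. One remains. Set against B3LYP-D3(BJ)/def2-SVP, PBE0-D3(BJ)/def2-TZVP//B3LYP-D3(BJ)/def2-SVP raises the barrier, counted from the separated molecules, by 2.1 kcal/mol; both barriers are in electronic energy in the gas phase.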